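I take the forecaster's first look at the drawing: `C[N:3]([CH2:1][CH:2]=[CH2:7])[C:9](c1ccc(O)cc1)=[CH2:6]>>C/[N:3]=[C:9](/c1ccc(O)cc1)[CH2:6][CH2:7][CH:2]=[CH2:1]`.

The step drawn here, read from left to right, is a Claisen-type [3,3]-sigmatropic rearrangement of an allyl vinyl or allyl aryl ether, sulfide or amine.

The forecaster thought of the nitrogen straight away. It reasoned that the lone pair on N3 should feed electrons into C6-C9. That should make C6 a strong nucleophilic end for the new bond.

Before I follow that thought further, I read the atoms off the drawing. N3 carries a methyl group, C1 and C9. C1 is a methylene joined to C2, and C2 is double bonded to C7. C9 carries an aryl ring with a hydroxy group in the para position, and C9 is double bonded to C6. The reacting atoms are N3, C1, C2, C7, C6 and C9, a ring of six. C6-C7 forms. N3-C1 breaks. C9-N3 rises to a double bond. C1-C2 rises to a double bond. C6-C9 drops to a single bond. C2-C7 drops to a single bond. That is my bookkeeping, and I commit to it.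

Back to the forecaster. The forecaster thought the aryl ring should help as well. It reasoned that the ring would ease the partial positive character on N3 and C9 as N3-C1 stretches. The forecaster assumed one pericyclic event with no intermediate. It thought the methyl group on N3 would add a little donor strength. The forecaster argued that a boat should cost extra through eclipsing. That should put its barrier above that of a chair path. It pictured the forming C6-C7 bond as long. It expected the breaking N3-C1 bond to be shorter by nature. The forecaster concluded that the geometry would be central.

Now I turn to the calculation. How high is the climb? What follows is electronic energy at ωB97M-V/def2-TZVP on geometries from B3LYP-D3(BJ)/def2-SVP in the gas phase, with each barrier counted from the minimum at the reactant end of the path, wherever nothing else is named. The transition state computed for this step is a boat. Level after level on the same structures (the saddle point and the minima on both sides, from B3LYP-D3(BJ)/def2-SVP), the barrier in electronic energy above the minimum at the reactant end of the path in the gas phase reads 39.6 kcal/mol at B3LYP-D3(BJ)/def2-SVP, 44.7 kcal/mol at M06-2X/def2-TZVP, 46.0 kcal/mol at ωB97X-D/6-311+G(d,p), 46.3 kcal/mol at ωB97X-D/def2-TZVP and 45.3 kcal/mol at ωB97M-V/def2-TZVP. The blind forecast of 30.0 kcal/mol for the barrier in electronic energy above the minimum at the reactant end of the path at ωB97M-V/def2-TZVP//B3LYP-D3(BJ)/def2-SVP in the gas phase lies 15.3 kcal/mol under the calculated value.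

Where does the path end? The calculation closes the step with a -6.2 kcal/mol reaction energy in electronic energy between the minima at the two ends of the path at ωB97M-V/def2-TZVP//B3LYP-D3(BJ)/def2-SVP in the gas phase.

Do the continuum models move the climb? I check a polar case and a nonpolar case. The barrier, counted from the reactant at its lowest located minimum, moves by 0.9 kcal/mol on the way from the gas phase into a conductor-like polarizable continuum model of acetonitrile, at B3LYP-D3(BJ)/def2-SVP, in electronic energy: the two values count as about the same. The barrier, counted from the reactant at its lowest located minimum, moves by 0.3 kcal/mol on the way from the gas phase into the SMD (solvation model based on density) continuum model of toluene, at B3LYP-D3(BJ)/def2-SVP, in electronic energy: the two values count as about the same.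

Next comes the geometry at the saddle point, one bond at a time. I take the new carbon-carbon bond. The product minimum has a C6-C7 distance of 1.55 Å at the product end of the path, and the saddle point has a C6-C7 distance of 2.35 Å at the transition state. The forecast of 2.30 Å for C6-C7 is 0.05 Å shorter than the calculated value and counts as a hit.

Now the bond that breaks. The reactant minimum has an N3-C1 distance of 1.46 Å at the reactant end of the path, and the saddle point has an N3-C1 distance of 2.12 Å at the transition state. The forecast of 2.02 Å for N3-C1 is 0.10 Å shorter than the calculated value and counts as a hit.

Distances are settled, so I move on. How far has each bond come? By bond order is meant the Wiberg bond order in the IAO basis, by charge the IAO charge, at B3LYP-D3(BJ)/def2-SVP. The saddle point holds C6-C7 with a bond order of 0.34 at the transition state and N3-C1 with a bond order of 0.40. Around the ring I read C9-N3 with a bond order of 1.40 and C1-C2 with a bond order of 1.43. The ring also holds C6-C9 with a bond order of 1.44 and C2-C7 with a bond order of 1.51.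

I want those orders as progress along the path. C6-C7 stands at 35% of its change in bond order. N3-C1 stands at 60% of its change in bond order. At the transition state, N3-C1 is further along than C6-C7. Along the path the bonds change in one stage. The two forming and breaking bonds have made 47% of their change in bond order on average at the transition state. The calculation adds a synchronicity of 0.73 at the transition state.

One question remains, the position of the saddle point on the path. The blind forecast that the transition state would be central holds: the transition state is central.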